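`C[S@@:2](=O)[O:3][CH2:1][C:6](C(F)(F)F)=[CH2:7]`

Five atoms make the ring in which the bonds change: S2, O3, C1, C6 and C7. Here is the step as drawn: `C[S@@:2](=O)[O:3][CH2:1][C:6](C(F)(F)F)=[CH2:7]>>C[S@:2](=O)([CH2:7][C:6](C(F)(F)F)=[CH2:1])=[O:3]`. Start on the left. Sulfur carries a methyl group, an oxo oxygen and O3. O3 is tied to the methylene carbon C1, C1 sits on C6, C6 bears the trifluoromethyl group, and C6 is double-bonded to the methylene end C7. On the right, sulfur has four neighbours: the methyl group, two oxygens and C7. So the chain has swapped ends, and its old terminal carbon now holds the sulfur.

Reading off the drawing: C7-S2 forms and C1-O3 breaks. C6-C1 rises to a double bond. C7-C6 drops to a single bond. O3-S2 rises to a double bond, and O3 ends up as the second oxo oxygen. The step drawn here, read from left to right, is a [2,3] rearrangement of an allyl sulfinate to an allyl sulfone.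

Now the questions for later me. How high is the saddle point? From which minimum is that height counted? How far does the figure move when the geometries stay put and the level of theory changes?

Convention for these notes: the level is ωB97M-V/def2-TZVP//B3LYP-D3(BJ)/def2-SVP in the gas phase and the energies are given in electronic energy, unless something else is named; a barrier is counted from the reactant at its lowest located minimum. On that footing, the saddle point carries a barrier of 33.5 kcal/mol in electronic energy above the reactant at its lowest located minimum at ωB97M-V/def2-TZVP//B3LYP-D3(BJ)/def2-SVP in the gas phase.

Next, the starting point. The reactant side offers two zeros, and the figure above uses one of them. The other is the minimum where this path actually begins. Counted from there, the same saddle point carries a barrier of 33.9 kcal/mol in electronic energy above the minimum at the reactant end of the path at ωB97M-V/def2-TZVP//B3LYP-D3(BJ)/def2-SVP in the gas phase.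

Next, the level of theory. Same structures, other functionals and basis sets: with the saddle point and the minima on both sides kept as optimised at B3LYP-D3(BJ)/def2-SVP, the barrier in electronic energy above the reactant at its lowest located minimum in the gas phase comes to 34.6 kcal/mol at B3LYP-D3(BJ)/def2-SVP, 32.9 kcal/mol at B3LYP/6-31G(d), 39.2 kcal/mol at M06-2X/6-311+G(d,p) and 33.5 kcal/mol at ωB97M-V/def2-TZVP. Two shifts are worth writing down against the level of the geometries. Set against B3LYP-D3(BJ)/def2-SVP, B3LYP/6-31G(d)//B3LYP-D3(BJ)/def2-SVP lowers the barrier, counted from the reactant at its lowest located minimum, by 1.7 kcal/mol, both in electronic energy in the gas phase. Set against B3LYP-D3(BJ)/def2-SVP, M06-2X/6-311+G(d,p)//B3LYP-D3(BJ)/def2-SVP raises the barrier, counted from the reactant at its lowest located minimum, by 4.6 kcal/mol, both in electronic energy in the gas phase.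

Where does the step lead? One calculation ends on a 2.6 kcal/mol reaction energy in electronic energy between the minima at the two ends of the path at B3LYP-D3(BJ)/def2-SVP in the gas phase. The other ends on a -11.9 kcal/mol reaction energy in electronic energy between the minima at the two ends of the path at ωB97M-V/def2-TZVP//B3LYP-D3(BJ)/def2-SVP in the gas phase.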